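`CC1(C)C[C@H:7]2[N:9]=[N:4][C@@H:5]1[CH:1]=[N:8]2>>CC1(C)C[CH:7]=[N:8][CH:1]=[CH:5]1.[N:4]#[N:9]`

`CC(=O)N(C)[C@]1(C)C[C@@H:7]2[N:9]=[N:4][C@H:5]1[CH:1]=[N:8]2>>CC(=O)N(C)[C@]1(C)C[CH:7]=[N:8][CH:1]=[CH:5]1.[N:4]#[N:9]`

One class holds both reactions shown: taken from left to right as drawn, either one is a retro-Diels-Alder loss of dinitrogen from the bridged adduct of an azine and an alkene or allene.

One group separates the two structures: a methyl group on the quaternary ring carbon of the methyl member is an acetyl(methyl)amino group in the acetyl(methyl)amino member. On the left-hand side of each reaction stands a single bridged bicycle. Its bridgeheads are C5 and C7, linked by three bridges of two atoms each: N4 and N9; C1 and N8; and the quaternary carbon with a methylene carbon. On the right-hand side stand two molecules: dinitrogen, made up of N4 and N9, and a six-membered ring with N8 as its one nitrogen. Both reactions change the same bonds. C5-N4 and N9-C7 break. N4-N9, drawn double on the left, is a triple bond on the right. C5-C1 and C7-N8 are single on the left and double on the right, and N8-C1 drops to a single bond. The quaternary carbon bears the changed group on both sides. It is bonded to C5, which places the group next to an atom whose bonds change, and the methylene carbon stands between it and C7.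

A difference of 1.0 kcal/mol or less is too close to call; above that, the lower reaction energy is the more negative or less positive one; structures are not part of the comparison: reactants and products are those optimised at B3LYP-D3(BJ)/def2-SVP for both levels; both reaction energies are defined alike: the difference between the separate, relaxed molecules of the two sides, with the left-hand side subtracted; gas phase and electronic energy are common to the four reaction energies.

At B3LYP-D3(BJ)/def2-SVP the reaction energy of the methyl member is -30.6 kcal/mol and that of the acetyl(methyl)amino member -29.1 kcal/mol; the methyl member's reaction energy is the lower of the two, by 1.5 kcal/mol.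

At B3LYP-D3(BJ)/def2-TZVP the methyl member shows a reaction energy of -36.5 kcal/mol, the acetyl(methyl)amino member one of -35.1 kcal/mol, so that the methyl member lies 1.4 kcal/mol lower.

The difference, the acetyl(methyl)amino member's reaction energy less the methyl member's, is what a formal exchange would cost or give: the acetyl(methyl)amino member's reaction forwards together with the methyl member's backwards.

From B3LYP-D3(BJ)/def2-SVP to B3LYP-D3(BJ)/def2-TZVP, -5.9 kcal/mol is the shift of the methyl member's reaction energy and -6.0 kcal/mol that of the acetyl(methyl)amino member's; the difference was +1.5 kcal/mol and becomes +1.4 kcal/mol: a change of 0.1 kcal/mol.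

From 385 reactions of this class 416 pairs were formed and counted: one reaction energy shifts by 5.7 kcal/mol and a pair's difference by 0.2 kcal/mol (median sizes); in eight pairs out of ten the difference changes by 0.5 kcal/mol at most; a lower member can be named at B3LYP-D3(BJ)/def2-SVP in 191 pairs: at B3LYP-D3(BJ)/def2-TZVP the same member is lower in 182, the other in none, and the call is too close in 9; this pair is one of the pairs counted for the class.

For one more pair from the class, carry the difference at B3LYP-D3(BJ)/def2-SVP over unchanged; eight times out of ten the difference at B3LYP-D3(BJ)/def2-TZVP lies within 0.5 kcal/mol of that; in 182 of the 191 ranked pairs the lower member stays the same; a difference changes by 0.2 kcal/mol in the median, a reaction energy on its own shifts by 5.7 kcal/mol: at least twice as much; the 0.5 kcal/mol reflects how the differences scatter, not how accurate either level is.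

In this pair the difference changes by 0.1 kcal/mol, within the rule's 0.5 kcal/mol; at B3LYP-D3(BJ)/def2-SVP as at B3LYP-D3(BJ)/def2-TZVP, the lower reaction energy belongs to the methyl member.

How often such an estimate holds was counted on some computed cases of the class; for further cases it may hold less often.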